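The bonds to be made and broken are read from the reaction as drawn: `[Cl:2][C:5][Cl:3].O=C1CCC[CH:6]=[C:7]1Cl>>O=C1CCC[C@@H:6]2[C@@:5]([Cl:2])([Cl:3])[C@:7]12Cl`. The step drawn here, read from left to right, is an addition of a singlet carbene to an alkene (cyclopropanation). C5-C6 and C5-C7 are the two new bonds, and no bond breaks; C6-C7, the double bond of the alkene, drops to a single bond. The carbene, `[Cl:2][C:5][Cl:3]`, is dichlorocarbene: C5 has two bonds, to Cl2 and Cl3, and no other substituent. The alkene, `O=C1CCC[CH:6]=[C:7]1Cl`, is a six-membered cyclic ketone. Its ring runs from the carbonyl carbon through three methylene groups to C6, then on to C7, and C7 is bonded to the carbonyl carbon. C6 carries one hydrogen, and C7 carries a chlorine and no hydrogen. Two molecules on the left give one on the right. The product, `O=C1CCC[C@@H]2C(Cl)(Cl)[C@]12Cl`, has a three-membered ring of C5, C6 and C7, fused to the six-membered ring at the shared C6-C7 edge. In it, C5 has four bonds, to Cl2, Cl3, C6 and C7. C6 has three carbon neighbours, C5, C7 and a ring methylene, beside its hydrogen. C7 has the carbon neighbours C5, C6 and the carbonyl carbon, beside its chlorine. All three chlorines of the product stand on the three-membered ring.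

Both levels are run on one set of geometries, from B3LYP-D3(BJ)/def2-SVP; a reaction energy is the difference between the separate, relaxed molecules of the two sides; all energies are electronic energies in the gas phase. For this step the calculation gives a reaction energy of -60.7 kcal/mol at M06-2X/def2-TZVP and of -59.2 kcal/mol at ωB97M-V/def2-TZVP, a shift of +1.5 kcal/mol. Within the class, over 134 counted steps, the median shift is +2.9 kcal/mol, with eight of ten between +2.3 kcal/mol and +3.4 kcal/mol; this step is among those counted and lies under that span. For a further step in this class, the estimate of the reaction energy at ωB97M-V/def2-TZVP is the value at M06-2X/def2-TZVP plus 2.9 kcal/mol, give or take 0.6 kcal/mol (how far that span reaches from its median); such a margin covers the move from one level to the other and says nothing of the error left at the second. For this step the rule yields -60.7 kcal/mol plus 2.9 kcal/mol, that is -57.8 kcal/mol, against -59.2 kcal/mol at ωB97M-V/def2-TZVP, 1.4 kcal/mol away, outside the margin.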